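A trimethylsilyl group on one nitrogen and a bromine on one carbon are what the two molecules carry at their reacting ends: `C[Si](C)(C)[N:3]=[N+:8]=[N-:1].Br[C:7]#[CH:6]>>C[Si](C)(C)[n:3]1[n:8][n:1][c:7](Br)[cH:6]1`.

The step drawn here, read from left to right, is a 1,3-dipolar cycloaddition of an azide to an alkyne.

What is each molecule as drawn? The azide `C[Si](C)(C)[N:3]=[N+:8]=[N-:1]` is a chain of three nitrogens, N3, N8 and N1. N3 is bonded to silicon, and the silicon bears three methyl groups. N8, in the middle of the chain, carries the formal positive charge. N1, at the open end, carries the formal negative charge and bears no substituent. The alkyne `[CH:6]#[C:7]Br` has two carbons joined by the triple bond C6-C7. C7 bears the bromine and C6 bears a hydrogen.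

Which bonds change? Two bonds form. N3-C6 is a new bond from the silicon-bearing nitrogen to the hydrogen-bearing carbon. N1-C7 is a new bond from the open end of the azide to the bromine-bearing carbon. No bond breaks: N3-N8, N8-N1 and C6-C7 remain as links between their atoms, and each goes down in order. At the saddle point, N3, N8, N1, C7 and C6 form a ring of five atoms.

What is new in the product? The product `C[Si](C)(C)[n:3]1[cH:6][c:7](Br)[n:1][n:8]1` contains a five-membered ring of three nitrogens and two carbons. N3 keeps the trimethylsilyl group and now also bears C6, with its hydrogen. C7 keeps the bromine and now also bears N1. The two substituents stand on ring atoms separated by C6.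

Counted from the separated molecules: electronic energies, gas phase, geometries from B3LYP-D3(BJ)/def2-SVP throughout.

The barrier of this step: 23.0 kcal/mol at B3LYP/def2-SVP; 17.4 kcal/mol at B3LYP-D3(BJ)/def2-SVP; the move, -5.6 kcal/mol.

That move has a median of -6.6 kcal/mol in its class (131 steps computed alike) and runs from -8.0 kcal/mol to -5.2 kcal/mol in eight of ten: this step lies inside that span.

In eight of ten or more of these steps the class's median, added to the barrier at B3LYP/def2-SVP, gave the barrier at B3LYP-D3(BJ)/def2-SVP to within 1.4 kcal/mol: on a next step of the class computed alike allow for that much.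

For this step the sum is 16.4 kcal/mol and the barrier at B3LYP-D3(BJ)/def2-SVP 17.4 kcal/mol: 1.0 kcal/mol apart, within the allowance; without the median added the miss is 5.6 kcal/mol; this step is one of the 131 steps counted.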